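`COC(=O)[C:5](S(C)(=O)=O)=[N+:2]=[N-:7].CO[C:1]#[CH:6]`

How far along its path does the saddle point of this step lie, and where does that place the step among others of its class?

The ring of atoms in which the bonds change holds five atoms at the saddle point: C5, N2, N7, C6 and C1. The reaction as drawn is `COC(=O)[C:5](S(C)(=O)=O)=[N+:2]=[N-:7].CO[C:1]#[CH:6]>>COC(=O)[C@:5]1(S(C)(=O)=O)[N:2]=[N:7][CH:6]=[C:1]1OC`. As drawn, from left to right, this step is a 1,3-dipolar cycloaddition of a diazo compound to an alkyne.

The left-hand partner is the diazo compound. Its carbon C5 carries no hydrogen; it is bonded to N2, to the carbonyl carbon of a methyl ester group and to the sulfur of a methylsulfonyl group. N2 is the central nitrogen of the diazo group and bears a formal positive charge, and N7 is its terminal nitrogen and bears a formal negative charge. The other partner is methoxyacetylene. C1 and C6 are the two carbons of its triple bond: C1 carries the methoxy group through oxygen, and C6 is the terminal carbon and carries a hydrogen.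

Two bonds form in this step. C5-C1 forms between the diazo carbon and the alkyne carbon with the methoxy group. N7-C6 forms between the terminal nitrogen and the alkyne carbon with the hydrogen. C5-N2 drops to a single bond, and C1-C6 drops to a double bond. N2-N7 is drawn as a double bond on both sides of the arrow. No bond breaks as drawn, and the product carries no formal charges.

Read around the ring of the drawn product, C5 is singly bonded to N2, N2 doubly to N7, N7 singly to C6, C6 doubly to C1, and C1 singly back to C5. C5 now holds four bonds, to N2, C1, the ester carbon and sulfur, and it is drawn as a stereocentre. N2 and N7 carry no group. The ester and sulfonyl groups both sit on C5, the methoxy group sits on C1, directly bonded to C5 in the product, and a hydrogen sits on C6.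

At B3LYP-D3(BJ)/def2-SVP in the gas phase: electronic energies, counted from the complex of the two partners; a bond's progress is the share made of its change in Wiberg bond order between the path's two ends. The step has a barrier of 23.9 kcal/mol and a reaction energy of -45.4 kcal/mol. The saddle point has C5-C1 at 2.24 Å (bond order 0.29) and N7-C6 at 2.23 Å (bond order 0.29). There the two forming bonds have come 27% of their way on the mean; in its class, 233 steps computed alike, the median is 27% and eight of ten lie between 23% and 30%: this step lies inside that span. Of these steps the half with a reaction energy of -44.0 kcal/mol or under has its saddle points at a median of 25%, the other half at 28%: in this class the bonds have come less far at the saddle points of the more downhill steps; this step is of the more downhill half. Three classes, computed alike and ordered by their median reaction energies, each with that median and, behind it, the median of how far the bonds have come at its saddle points: this step's own class, 233 steps: -44.0 kcal/mol, 27%; 195 steps of the kind a rearrangement of an isocyanide to a nitrile: -19.3 kcal/mol, 61%; 49 steps of the kind a loss of carbon monoxide from a pyrrole-2,3-dione to an imidoylketene: +39.7 kcal/mol, 75%. In this step's class the bonds have come within 4 points of the class's median in eight of ten or more of the steps: so much to allow for on a next step of the class; less far the more downhill that next step is. At the more reliable ωB97M-V/def2-TZVP the median reaction energy for the loss of carbon monoxide from a pyrrole-2,3-dione to an imidoylketene would be about +31 kcal/mol in place of +39.7 kcal/mol.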